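`N#C[C:7]1=[CH:2]CC[CH:6]=[CH:4]1.O=[N+]([O-])[C:3]#[C:5]C(F)(F)F`

Bonds to make: C2-C5 and C6-C3, in the reaction as drawn, `N#C[C:7]1=[CH:2]CC[CH:6]=[CH:4]1.O=[N+]([O-])[C:3]#[C:5]C(F)(F)F>>N#C[C:7]1=[CH:4][C@@H:6]2CC[C@H:2]1[C:5](C(F)(F)F)=[C:3]2[N+](=O)[O-]`.

As drawn, from left to right, this step is a Diels-Alder reaction with an alkyne as the dienophile.

Left side, the diene: `N#C[C:7]1=[CH:2]CC[CH:6]=[CH:4]1`, a six-membered carbon ring. C2-C7 and C4-C6 are its two double bonds, linked through C7-C4, and a pair of methylene groups closes the ring between C2 and C6. C7 bears the cyano group and has no hydrogen; C2, C4 and C6 carry one hydrogen each.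

The other reactant, the alkyne `O=[N+]([O-])[C:3]#[C:5]C(F)(F)F`, is the triple bond C5-C3 with one substituent at each end: a nitro group on C3, with a formal plus charge on nitrogen and a formal minus charge on one oxygen, and a trifluoromethyl group on C5. Neither alkyne carbon has a hydrogen.

Note the pairing: the trifluoromethyl carbon C5 bonds to C2, the ring neighbour of the cyano carbon C7, and the nitro carbon C3 bonds to C6. Nothing breaks outright in this step. C2-C7 drops to a single bond, C4-C6 drops to a single bond, C7-C4 rises to a double bond, and C5-C3 is drawn double on the product side.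

Right side: `N#C[C:7]1=[CH:4][C@@H:6]2CC[C@H:2]1[C:5](C(F)(F)F)=[C:3]2[N+](=O)[O-]`, a bicycle in which a new six-membered ring closes through C2, C5, C3, C6, C4 and C7. C2 and C6 are the bridgeheads, with a defined configuration drawn at each, and three two-carbon bridges link them: C7-C4, C5-C3 and the methylene pair.

By reaction energy is meant the difference between the separate, relaxed molecules of the two sides; electronic energies in the gas phase are used throughout; only the level of the energy changes: the geometries are those of B3LYP-D3(BJ)/def2-SVP.

This step's reaction energy is -74.0 kcal/mol at B3LYP-D3(BJ)/def2-SVP and -65.0 kcal/mol at B3LYP-D3(BJ)/def2-TZVP; that is a shift of +9.0 kcal/mol.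

Among the 121 steps counted for this class, the shift has its median at +5.7 kcal/mol; +4.9 kcal/mol to +8.3 kcal/mol holds eight of ten; this step is among those counted and lies over that span.

Given a further step of the class, the reaction energy at B3LYP-D3(BJ)/def2-TZVP is estimated as the one at B3LYP-D3(BJ)/def2-SVP plus 5.7 kcal/mol, allowing 2.6 kcal/mol, that span's farthest reach from its median; the margin is on the shift between the two levels alone, not on how accurate either level is.

Applied to this step, the rule turns -74.0 kcal/mol into -68.3 kcal/mol (plus 5.7 kcal/mol), against -65.0 kcal/mol at B3LYP-D3(BJ)/def2-TZVP, 3.3 kcal/mol away, outside the margin.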